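What do the two sides of this step look like, and which atoms end up joined to which?

Start with the drawing: `[CH:6]#[N+:1][CH2-:3].COB(OC)/[CH:5]=[CH:2]/C>>COB(OC)[C@@H:5]1[CH:6]=[N:1][CH2:3][C@H:2]1C`.

The step drawn here, read from left to right, is a 1,3-dipolar cycloaddition of a nitrile ylide to an alkene.

Take the groups at the reacting atoms. The nitrile ylide `[CH:6]#[N+:1][CH2-:3]` is a chain of three heavy atoms, C6, N1 and C3. C6 carries one hydrogen and is triple-bonded to N1. N1 bears the formal positive charge, and C3 is a methylene end with the formal negative charge. The alkene `C/[CH:2]=[CH:5]/B(OC)OC` has its double bond between C5 and C2. At C5 sits a boron atom carrying two methoxy groups, and at C2 sits a methyl group. These two groups stand on opposite sides of the double bond as drawn, and each alkene carbon also has one hydrogen.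

The product side is one molecule, `COB(OC)[C@@H:5]1[CH:6]=[N:1][CH2:3][C@H:2]1C`, a five-membered ring with one nitrogen and no formal charges. Two bonds are new there: C6-C5 joins the hydrogen-bearing end of the ylide to the boron-bearing alkene carbon, and C3-C2 joins the methylene end to the methyl-bearing alkene carbon. C5-C2 drops to a single bond. The triple bond of the ylide appears as a ring double bond to nitrogen. C5 and C2 are drawn as stereocentres.

A single level serves throughout, B3LYP-D3(BJ)/def2-SVP in the gas phase, for geometries and harmonic frequencies too; in this class two molecules become one; both reaction energies are differences between the separate, relaxed molecules of the two sides, product side less reactant side; 298.15 K, every species an ideal gas at 1 atm.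

In electronic energy the reaction energy is -66.8 kcal/mol, in free energy -47.2 kcal/mol: this step's correction comes to +19.6 kcal/mol.

The entropy term alone comes to +14.9 kcal/mol: the product is one molecule where two moved and turned freely, and that motion is now vibration; zero-point energy and thermal enthalpy make up the other +4.7 kcal/mol of the correction.

For the 22,021 computed steps of whatever class in which two molecules become one, the largest with 28 non-hydrogen atoms, around a median of +18.1 kcal/mol, four in five of the corrections lie from +16.1 kcal/mol to +19.7 kcal/mol; so a step of no known class is estimated by its electronic reaction energy plus 18.1 kcal/mol, with 2.0 kcal/mol as the margin. The margin is too narrow for some kinds of joining, though, whose correction is only about 15 kcal/mol.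

Within the class, over 262 counted steps, the correction has its median at +19.4 kcal/mol; +18.3 kcal/mol to +20.3 kcal/mol holds four of five; this step lies inside that range.

On a further step of the class the estimate of the reaction energy in free energy is its electronic reaction energy plus 19.4 kcal/mol, give or take 1.1 kcal/mol (how far that range reaches from its median); such a margin covers the correction alone and says nothing of how accurate either reaction energy is.

Here the rule by the count of molecules yields -48.7 kcal/mol and the calculation -47.2 kcal/mol: a gap of 1.5 kcal/mol, inside that rule's margin of 2.0 kcal/mol.

The class's rule on this step: -66.8 kcal/mol plus 19.4 kcal/mol gives -47.4 kcal/mol, 0.2 kcal/mol from the computed -47.2 kcal/mol, inside the class's margin of 1.1 kcal/mol; here the class's rule comes nearer.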